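In `C[CH:8]=[N+:1]=[N-:9].O=[N+]([O-])c1cccc(C[C:3]#[CH:4])c1>>C[C@@H:8]1[N:1]=[N:9][CH:4]=[C:3]1Cc1cccc([N+](=O)[O-])c1` two bonds have to be made, C8-C3 and N9-C4. C8-N1 is drawn double on the left and single on the right, and C3-C4 is drawn triple on the left and double on the right. The methyl group stays on C8, and the methylene group that carries the nitro-substituted benzene ring stays on C3. C8, N1, N9, C4 and C3 are joined in one ring of the product.

As drawn, from left to right, this step is a 1,3-dipolar cycloaddition of a diazo compound to an alkyne.

At the saddle point of this step the reacting atoms form a ring of five atoms. That saddle point and the minima on both sides were optimised at B3LYP-D3(BJ)/def2-SVP, and every other level below is a single point on those geometries. The level is B3LYP-D3(BJ)/def2-SVP in the gas phase, the energies are given in electronic energy and a barrier is counted from the separated molecules, unless something else is named.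

What does each other level do to the barrier of this one saddle point? How high is the barrier at each level? And what reaction energy does each level give?

The barrier comes first, and with it the single point at B3LYP/6-31G(d): from B3LYP-D3(BJ)/def2-SVP to B3LYP/6-31G(d)//B3LYP-D3(BJ)/def2-SVP the barrier, counted from the separated molecules, rises by 6.6 kcal/mol; both barriers are in electronic energy in the gas phase. The next level keeps that basis set: from B3LYP-D3(BJ)/def2-SVP to B3LYP-D3(BJ)/6-31G(d)//B3LYP-D3(BJ)/def2-SVP the barrier, counted from the separated molecules, falls by 1.7 kcal/mol; both barriers are in electronic energy in the gas phase. Another basis set comes next: from B3LYP-D3(BJ)/def2-SVP to B3LYP-D3(BJ)/def2-TZVP//B3LYP-D3(BJ)/def2-SVP the barrier, counted from the separated molecules, rises by 2.3 kcal/mol; both barriers are in electronic energy in the gas phase. Two further levels remain. For the first of them, from B3LYP-D3(BJ)/def2-SVP to PBE0-D3(BJ)/def2-SVP//B3LYP-D3(BJ)/def2-SVP the barrier, counted from the separated molecules, moves by 0.7 kcal/mol: the two values count as about the same; both barriers are in electronic energy in the gas phase. For the second, from B3LYP-D3(BJ)/def2-SVP to ωB97M-V/def2-TZVP//B3LYP-D3(BJ)/def2-SVP the barrier, counted from the separated molecules, rises by 3.4 kcal/mol; both barriers are in electronic energy in the gas phase.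

How high, then, is the barrier at each level? The barrier in electronic energy above the separated molecules in the gas phase, always with the saddle point and the minima on both sides as optimised at B3LYP-D3(BJ)/def2-SVP, comes to 10.5 kcal/mol at B3LYP-D3(BJ)/def2-SVP, 17.1 kcal/mol at B3LYP/6-31G(d), 8.8 kcal/mol at B3LYP-D3(BJ)/6-31G(d), 12.8 kcal/mol at B3LYP-D3(BJ)/def2-TZVP, 9.8 kcal/mol at PBE0-D3(BJ)/def2-SVP and 13.9 kcal/mol at ωB97M-V/def2-TZVP.

What remains is the energy between the two sides, with `C[C@@H]1N=NC=C1Cc1cccc([N+](=O)[O-])c1` on one side and `CC=[N+]=[N-]` and `C#CCc1cccc([N+](=O)[O-])c1` on the other. The geometry's own level gives the step a -56.6 kcal/mol reaction energy in electronic energy between the separate, relaxed molecules of the two sides at B3LYP-D3(BJ)/def2-SVP in the gas phase. In the order used for the barriers, the first single point has a -53.5 kcal/mol reaction energy in electronic energy between the separate, relaxed molecules of the two sides at B3LYP/6-31G(d)//B3LYP-D3(BJ)/def2-SVP in the gas phase. The second has a -60.8 kcal/mol reaction energy in electronic energy between the separate, relaxed molecules of the two sides at B3LYP-D3(BJ)/6-31G(d)//B3LYP-D3(BJ)/def2-SVP in the gas phase. The third has a -51.8 kcal/mol reaction energy in electronic energy between the separate, relaxed molecules of the two sides at B3LYP-D3(BJ)/def2-TZVP//B3LYP-D3(BJ)/def2-SVP in the gas phase. The fourth has a -65.1 kcal/mol reaction energy in electronic energy between the separate, relaxed molecules of the two sides at PBE0-D3(BJ)/def2-SVP//B3LYP-D3(BJ)/def2-SVP in the gas phase. The fifth has a -59.0 kcal/mol reaction energy in electronic energy between the separate, relaxed molecules of the two sides at ωB97M-V/def2-TZVP//B3LYP-D3(BJ)/def2-SVP in the gas phase.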